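A: The forecaster saw the structures, the bonds that change, the level and the medium, and it saw no number of the calculation. Here is the step: `CO[C@@H:2]1[CH:9]=[CH:8][C@H:6]1[Si](C)(C)C>>CO/[CH:2]=[CH:9]/[CH:8]=[CH:6]/[Si](C)(C)C`.

B: What can be read off the drawing?

A: The reactant holds a four-membered carbon ring. The methoxy group sits on C2 and the trimethylsilyl group on C6, and a double bond joins C9 and C8. C2-C6 breaks, C2-C9 and C8-C6 rise to double bonds, and C9-C8 drops to a single bond.

B: Name the step.

A: As drawn, from left to right, this step is an electrocyclic ring opening of a cyclobutene.

B: What did the forecaster make of the height of the climb?

A: The forecaster reasoned that the methoxy group would rotate outward. It expected the oxygen lone pair to mix into the developing allylic system and ease the passage. The silyl group should prefer to move inward, and the forecaster judged that forcing it outward would cost a small amount. The forecaster concluded that the barrier should lie below that of the unsubstituted cyclobutene, though not dramatically.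

B: And the shape of the saddle point?

A: The forecaster expected the C2-C6 separation to stretch past a normal single bond and stay short of the open diene. It reasoned that a donor-assisted opening should reach the saddle somewhat sooner. The forecaster judged the transition state central, since the double bonds should be only partly shifted.

B: On what terms do we read the energies?

A: The level is ωB97M-V/def2-TZVP//B3LYP-D3(BJ)/def2-SVP in the gas phase, the energies are given in electronic energy and a barrier is counted from the minimum at the reactant end of the path, unless something else is named.

B: How do the two ends compare?

A: The opening comes with a reaction energy that comes to -12.7 kcal/mol between the minima at the two ends of the path, in electronic energy at ωB97M-V/def2-TZVP//B3LYP-D3(BJ)/def2-SVP in the gas phase.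

B: How high is the pass?

A: The calculation gives a barrier of 26.2 kcal/mol above the minimum at the reactant end of the path, in electronic energy at ωB97M-V/def2-TZVP//B3LYP-D3(BJ)/def2-SVP in the gas phase. The blind forecast of 28.0 kcal/mol for the barrier in electronic energy above the minimum at the reactant end of the path at ωB97M-V/def2-TZVP//B3LYP-D3(BJ)/def2-SVP in the gas phase came out 1.8 kcal/mol too high, which counts as a hit.

B: What happens at the breaking bond?

A: The optimised structures have C2-C6 measuring 1.59 Å at the reactant end of the path and C2-C6 measuring 2.13 Å at the transition state. The forecast of 2.15 Å for C2-C6 came out 0.02 Å too long, which counts as a hit.

B: How is the electron count distributed along the way?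

A: Charges are IAO charges and bond orders are Wiberg bond orders in the IAO basis, at B3LYP-D3(BJ)/def2-SVP. The methoxy end carries a charge of 0.11 e on C2 at the reactant end of the path and a charge of 0.10 e on C2 at the transition state. The silyl end carries a charge of -0.40 e on C6 at the reactant end of the path and a charge of -0.46 e on C6 at the transition state.

B: What do the ring bonds look like at the saddle point?

A: The breaking bond shows a bond order of 0.55 for C2-C6, next to a bond order of 1.23 for C2-C9. The remaining two show a bond order of 1.29 for C8-C6 and a bond order of 1.64 for C9-C8. Along the path the bonds change in one stage.

B: Where on the path does the saddle point stand?

A: C2-C6 has covered 46% of the way to its product bond order at the transition state. The blind forecast that the transition state would be central holds: the saddle point is central.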